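In `CO[CH:9]=[C:7]=O` the terminal carbon C9 carries a methoxy group and a hydrogen. It is doubly bonded to C7, the central carbon of the chain, and C7 is doubly bonded to an oxygen atom. In `COC(C)=[C:4]=[O:5]` the central carbon is C4, doubly bonded to O5 on one side and, on the other, to a carbon that bears a methoxy group and a methyl group. That substituted carbon stands right next to C4, but it is part of no bond that changes. The two partners take part through different atoms: in one the terminal carbon C9 and the central carbon C7, in the other the central carbon C4 and its oxygen O5. The product is `CO/C(C)=[C:4]1/[C@H:9](OC)[C:7](=O)[O:5]1`.

The step drawn here, read from left to right, is a [2+2] cycloaddition of two ketenes to a 4-alkylidene beta-lactone (the diketene type).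

As drawn, the product holds a four-membered ring. Its members are C4, C9, C7 and O5. Two bonds form, C9-C4 and C7-O5, and each joins an atom of one partner to an atom of the other. C9-C7 drops to a single bond, and C4-O5 drops to a single bond. C9 retains its methoxy group and its hydrogen. C7 retains its oxygen as a carbonyl group and is now bonded to O5. C4 remains doubly bonded to the carbon with the methoxy and methyl groups, and that carbon stands outside the ring.

The drawing leaves several matters open. How high is the barrier? Where on the path does the transition state lie? And do the two new bonds change together or one after the other?

Answering these takes energies and bond orders. The level is B3LYP-D3(BJ)/def2-SVP in the gas phase and the energies are given in electronic energy, unless something else is named; a barrier is counted from the complex of the two partners. By bond order is meant the Wiberg bond order in the IAO basis, by charge the IAO charge.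

The pairs of atoms to look at along the path are C9 with C4 and C7 with O5. In the calculation, at 2% of the stretch of the path in which the bonds change the electronic energy at B3LYP-D3(BJ)/def2-SVP in the gas phase is 10.9 kcal/mol above the complex of the two partners, with C9-C4 at 2.54 Å (bond order 0.08), C7-O5 at 2.61 Å (0.03).

The next place to look at is the transition state, and its height comes before its position. The calculation arrives at a barrier in electronic energy above the complex of the two partners at B3LYP-D3(BJ)/def2-SVP in the gas phase that comes to 15.8 kcal/mol. Beside it stands a barrier in electronic energy above the complex of the two partners at ωB97M-V/def2-TZVP//B3LYP-D3(BJ)/def2-SVP in the gas phase that comes to 15.9 kcal/mol.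

Now its place on the path. Judged by how far the bond changes have come, the transition state is early, and the transition state lies at 29% of the stretch of the path in which the bonds change.

The two pairs of atoms can then be compared with each other. C9-C4 is further along than C7-O5 at the transition state. As for the sequence over the whole stretch, along the path C9-C4 changes before C7-O5. C9-C4 is half changed at 40% of the stretch of the path in which the bonds change, and C7-O5 is half changed at 58% of that stretch. The profile itself is plain in form: the path has a single stage.

The same two pairs come up for inspection once more, now on the far side of the transition state. Next in the calculation, at 50% of the stretch of the path in which the bonds change the electronic energy at B3LYP-D3(BJ)/def2-SVP in the gas phase is 6.3 kcal/mol above the complex of the two partners, with C9-C4 at 1.82 Å (bond order 0.66), C7-O5 at 1.99 Å (0.40). At 50% of that stretch the path is not yet at its end: the energy there lies 49.9 kcal/mol above the minimum at the product end of the path. The step comes with a reaction energy of -43.6 kcal/mol in electronic energy between the minima at the two ends of the path at B3LYP-D3(BJ)/def2-SVP in the gas phase.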